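Question: which bonds does this step make and change, and where does it stand within its class? Read from `c1coc([C:5]([CH:8]=[CH2:1])=[O:2])c1.C1C[CH:4]=[CH:3]O1>>c1coc([C:5]2=[CH:8][CH2:1][C@@H:4]3CCO[C@@H:3]3[O:2]2)c1`, the carbonyl carbon C5 of the ketone carries a furan ring, and its other neighbour is the vinyl carbon C8, which ends in the methylene end C1. In the partner, a five-membered ring, C3 bears the ring oxygen and C4 bears a ring methylene group, and each of the two carries one hydrogen. As drawn, from left to right, this step is a hetero-Diels-Alder reaction of a heterodiene with an alkene. The heterodiene is `[CH2:1]=[CH:8][C:5](=[O:2])c1ccco1`, running O2, C5, C8, C1, and the alkene is `[CH:4]1=[CH:3]OCC1`, reacting at C4 and C3. The product `[CH:8]1=[C:5](c2ccco2)[O:2][C@H:3]2OCC[C@H:4]2[CH2:1]1` is one bicyclic molecule: a six-membered ring of O2, C5, C8, C1, C4 and C3, fused to the five-membered ring of the partner along C4-C3. Two bonds form: C1-C4 closes one side of the new ring and O2-C3 closes the other. C1-C8 drops to a single bond, C5-O2 drops to a single bond and C4-C3 drops to a single bond. C8-C5 rises to a double bond. C3 now carries two oxygens, O2 and the ring oxygen, and C4 and C3 are drawn as stereocentres. Both levels are run on one set of geometries, from B3LYP-D3(BJ)/def2-SVP; electronic energies in the gas phase are used throughout; reaction energies are differences between the separate, relaxed molecules of the two sides. From B3LYP/def2-SVP to B3LYP-D3(BJ)/def2-SVP this step's reaction energy goes from -27.3 kcal/mol to -34.4 kcal/mol: a shift of -7.1 kcal/mol. Among the 174 steps counted for this class, the shift has its median at -6.8 kcal/mol; -8.8 kcal/mol to -5.6 kcal/mol holds eight of ten; this step is among those counted and lies inside that span. On a further step of the class, the reaction energy at B3LYP-D3(BJ)/def2-SVP is estimated as the one at B3LYP/def2-SVP less 6.8 kcal/mol, give or take 2.0 kcal/mol (how far that span reaches from its median); it is the shift's spread that the margin measures: how near either level comes to the true value is another matter. Worked on this step, -27.3 kcal/mol less 6.8 kcal/mol makes -34.1 kcal/mol; at B3LYP-D3(BJ)/def2-SVP the calculation gives -34.4 kcal/mol, 0.3 kcal/mol away, inside the margin.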